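I start with the bonds to be made and broken, label by label, in `F/[CH:6]=[CH:3]/[CH:4]=[CH:9]/CCC/[CH:7]=[CH:8]/Cl>>F[C@@H:6]1[CH:3]=[CH:4][C@@H:9]2CCC[C@@H:7]2[C@H:8]1Cl`. C6-C8 forms. C9-C7 forms. No bond breaks outright. C6-C3 drops to a single bond. C4-C9 drops to a single bond. C8-C7 drops to a single bond. C3-C4 rises to a double bond. I commit to that list and move on.

As drawn, from left to right, this step is an intramolecular Diels-Alder reaction.

Now I read the chain atom by atom. Each of C6, C3, C4, C9, C7 and C8 bears one hydrogen in the reactant. Fluorine sits on C6. Chlorine sits on C8. C6, C3, C4 and C9 form one run of alternating double and single bonds. C7 and C8 hold the other double bond. Three methylene carbons link C9 to C7, so C9-C7 closes a ring with those three carbons. C6-C8 closes a ring through C3, C4, C9 and C7. The product has a six-membered ring fused to a five-membered ring. Its one remaining double bond lies in the six-membered ring. Four carbons are stereocentres in the product: C6, C9, C7 and C8.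

That settles the drawing. Now I need my terms for the numbers. Unless something else is named, barriers are counted from the minimum at the reactant end of the path and given in electronic energy, in the gas phase, at B3LYP-D3(BJ)/def2-SVP. For the bonds, bond orders are Wiberg bond orders in the IAO basis.

I look at C6-C8 and C9-C7 on the way up. Once 24% of the stretch of the path in which the bonds change lies behind, the electronic energy at B3LYP-D3(BJ)/def2-SVP in the gas phase has come to 17.7 kcal/mol above the minimum at the reactant end of the path; C6-C8 measures 2.46 Å (bond order 0.13), C9-C7 measures 2.47 Å (0.13).

Where does the transition state lie? The transition state is reached at 45% of the stretch of the path in which the bonds change.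

How high is it? The calculation finds a barrier of 22.4 kcal/mol at B3LYP-D3(BJ)/def2-SVP in the gas phase, in electronic energy, above the minimum at the reactant end of the path. Beside it stands a barrier of 26.9 kcal/mol at ωB97M-V/def2-TZVP//B3LYP-D3(BJ)/def2-SVP in the gas phase, in electronic energy, above the minimum at the reactant end of the path.

How far have the two forming bonds come at that saddle point? The two forming bonds have made 35% of their change in bond order at the transition state, on average: by that measure (under 40% early, over 60% late) it is early; where it lies on the way, in per cent of the stretch, is another measure.

Do C6-C8 and C9-C7 change together, or one after the other? Along the path C6-C8 and C9-C7 change together. At the transition state, C6-C8 and C9-C7 are about equally far along. The path runs in one stage.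

I keep my eye on C6-C8 and C9-C7 on the far side of the saddle point. Once 98% of the stretch of the path in which the bonds change lies behind, the electronic energy at B3LYP-D3(BJ)/def2-SVP in the gas phase has come to 19.7 kcal/mol below the minimum at the reactant end of the path; C6-C8 measures 1.65 Å (bond order 0.93), C9-C7 measures 1.72 Å (0.91).

From the point at 98% of that stretch the energy has 18.0 kcal/mol yet to fall to the minimum at the product end of the path. The calculation gives the step a reaction energy of -37.7 kcal/mol at B3LYP-D3(BJ)/def2-SVP in the gas phase, in electronic energy, between the minima at the two ends of the path.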